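Question: for the ring closure `C/[C:9](N)=[CH:4]\[CH:2]=[CH:8]/N>>C[C@@:9]1(N)[C@H:8](N)[CH:2]=[CH:4]1`, how high is the barrier at each of three levels of theory, and by how much does it move from one level to the next?

Answer. Start from the structures as drawn. The reactant `C/[C:9](N)=[CH:4]\[CH:2]=[CH:8]/N` is an open chain of four reacting carbons, C9, C4, C2 and C8. C9 carries a methyl group and an amino group. C8, at the other end of the chain, carries an amino group and one hydrogen. The two inner carbons, C4 and C2, carry only hydrogen. In the product `C[C@]1(N)C=C[C@H]1N` the two chain ends are joined, so a four-membered carbon ring has closed and both amino groups stand on neighbouring ring atoms.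

The bond changes can be read off the same drawings. C9-C8 forms. C9-C4 drops to a single bond. C4-C2 rises to a double bond. C8-C2 drops to a single bond. At the saddle point the reacting atoms form a ring of four atoms.

The saddle point and the minima on both sides were optimised at B3LYP-D3(BJ)/def2-SVP, and every other level is a single point on those geometries. What is open, then? How high is the climb at the level of the geometries? What does each of the two other levels give for it? Which way, and by how much, does each change of level move the number?

One convention comes before the energies: energies are given in electronic energy at B3LYP-D3(BJ)/def2-SVP in the gas phase, unless something else is named, and a barrier is counted from the minimum at the reactant end of the path.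

For the closure of the chain, the calculation gives a barrier of 48.2 kcal/mol in electronic energy above the minimum at the reactant end of the path at B3LYP-D3(BJ)/def2-SVP in the gas phase. The next level gives a barrier of 49.2 kcal/mol in electronic energy above the minimum at the reactant end of the path at B3LYP/def2-SVP//B3LYP-D3(BJ)/def2-SVP in the gas phase. The third level gives a barrier of 49.3 kcal/mol in electronic energy above the minimum at the reactant end of the path at ωB97M-V/def2-TZVP//B3LYP-D3(BJ)/def2-SVP in the gas phase.

The reaction energies take the same order of levels. The calculation gives a 21.2 kcal/mol reaction energy in electronic energy between the minima at the two ends of the path at B3LYP-D3(BJ)/def2-SVP in the gas phase. Next comes a 21.6 kcal/mol reaction energy in electronic energy between the minima at the two ends of the path at B3LYP/def2-SVP//B3LYP-D3(BJ)/def2-SVP in the gas phase. The third value is a 15.9 kcal/mol reaction energy in electronic energy between the minima at the two ends of the path at ωB97M-V/def2-TZVP//B3LYP-D3(BJ)/def2-SVP in the gas phase.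

Now the shifts of the barrier against the level of the geometries. As the calculation has it, in electronic energy in the gas phase, the change from B3LYP-D3(BJ)/def2-SVP to B3LYP/def2-SVP//B3LYP-D3(BJ)/def2-SVP moves the barrier, counted from the minimum at the reactant end of the path, by 1.0 kcal/mol, which counts as about the same. For the third level, in electronic energy in the gas phase, the change from B3LYP-D3(BJ)/def2-SVP to ωB97M-V/def2-TZVP//B3LYP-D3(BJ)/def2-SVP raises the barrier, counted from the minimum at the reactant end of the path, by 1.1 kcal/mol.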